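Look at the bonds in `C[Si](C)(C)O[C@@H:2]1[C:9](C)=[C:6](C)[C:4]1=O>>C[Si](C)(C)O/[CH:2]=[C:9](\C)[C:6](C)=[C:4]=O`: which have to be made, and which broken? Between atoms that start out unbonded, none is made. One bond is broken, C4-C2.

Now read the reactant, `C[C:6]1=[C:9](C)[C@@H:2](O[Si](C)(C)C)[C:4]1=O`, atom by atom. It has a four-membered ring of C2, C9, C6 and C4. C4 carries the carbonyl oxygen. C6 and C9 each carry a methyl group, and they are joined by the double bond of the ring. C2 carries a hydrogen and the trimethylsilyloxy group, and it is the stereocentre of the molecule.

What happens to the rest of the ring when that one bond goes? Walk round it with me. C4-C2 breaks, and the ring is open. C9-C2 rises to a double bond, which leaves C2 with its hydrogen and its oxygen and takes away the stereocentre. C6-C9 drops to a single bond. C4-C6 rises to a double bond, and C4 now has two double bonds, one to C6 and one to its oxygen. Count the bonds at each carbon and you find four at every one.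

What have you got at the end? You have `C[C:6](=[C:4]=O)/[C:9](C)=[CH:2]/O[Si](C)(C)C`, an open chain: a ketene at C4 and C6, joined through C6-C9 to an enol silyl ether at C9 and C2. It is drawn with the oxygen on C2 and the methyl group on C9 on the same side of the C9-C2 double bond. The silicon and its three methyl groups stay as they were. Every atom of the reactant is in the product, so this is an isomerisation, one molecule in and one molecule out.

What does it cost to pass from one structure to the other?

Each number in a solvent rests on single points at the gas-phase geometries, in electronic energy at B3LYP-D3(BJ)/def2-SVP, and is set against the gas phase; the barrier is counted from the minimum at the reactant end of the path; up to 0.5 kcal/mol counts as about the same.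

For this opening the calculation finds a barrier of 24.1 kcal/mol in the gas phase.

In acetonitrile the conductor-like model raises the barrier by 0.8 kcal/mol and SMD raises it by 1.1 kcal/mol.

In toluene the conductor-like model raises the barrier by 0.4 kcal/mol and SMD raises it by 0.9 kcal/mol: the first counts as about the same as in the gas phase.

In the conductor-like model the barrier comes out about the same in acetonitrile and in toluene: 0.4 kcal/mol apart.

The charges are IAO charges.

The labelled atoms are C2, C9, C6 and C4, the ring carbons of the reactant as drawn; C4-C2 breaks, C9-C2 and C4-C6 rise to double bonds, and C6-C9 drops to a single bond.

At the transition state the labelled atoms bear about as much charge, signs aside, as at the reactant end of the path.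

In every 100 steps computed alike whose labelled atoms bear about as much charge, signs aside, at the transition state, acetonitrile in the conductor-like model lowers the barrier in 48, raises it in 17 and leaves it about the same in 35: this step belongs to the 17 with the higher barrier; in SMD acetonitrile raises this step's barrier.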